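The question is how high the barrier of the step `O=[N+]([O-])c1cccc(/[CH:4]=[CH:9]/[CH2:6][O:7][CH:1]=[CH2:8])c1>>O=[N+]([O-])c1cccc([C@H:4]([CH2:8][CH:1]=[O:7])[CH:9]=[CH2:6])c1` stands through its boat transition state, and how far the changing bonds have come at that saddle point.

The forecaster pictured a concerted shift, with bond making and bond breaking coupled through one cyclic transition state. As drawn, from left to right, this step is a Claisen-type [3,3]-sigmatropic rearrangement of an allyl vinyl or allyl aryl ether, sulfide or amine. As drawn, C4 carries the aryl ring, whose nitro group stands meta to it. C4 is doubly bonded to C9, C9 is joined to C6, C6 to O7, O7 to C1, and C1 is doubly bonded to C8. On the way to the product, C8-C4 forms, O7-C6 breaks, C1-O7 rises to a double bond, C6-C9 gains double-bond character, and C8-C1 and C9-C4 each drop to a single bond, which leaves an aldehyde at C1.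

The forecaster judged the carbon-oxygen bond to be the weaker one. It reasoned that the conjugation of the aryl ring with C9-C4 would be lost as C4 turned tetrahedral. That loss should raise the barrier relative to the bare parent ether. The boat shape should add a further cost against a chair path. The forecaster concluded that these two costs should fix its figure for the barrier. The carbonyl forming at C1-O7 was expected to keep the transition state from being late. The forecaster inferred a central transition state, with bond making and bond breaking roughly balanced. It expected the forming C8-C4 bond to be long at the saddle point and the breaking O7-C6 bond to be somewhat shorter.

The calculation locates the saddle point with a single imaginary frequency of 377i cm-1. There the six atoms of the reacting ring lie roughly as in the boat form of cyclohexane.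

The breaking bond begins as an O7-C6 distance of 1.42 Å at the reactant end of the path, against an O7-C6 distance of 2.04 Å at the transition state. The forecast of 2.00 Å for O7-C6 was 0.04 Å too short, which counts as a hit. The forming bond ends as a C8-C4 distance of 1.55 Å at the product end of the path, against a C8-C4 distance of 2.45 Å at the transition state. The forecast of 2.30 Å for C8-C4 was 0.15 Å too short, which counts as a hit.

Turning to the electrons, the charges are IAO charges and the bond orders are of Wiberg's kind, in the IAO basis, at B3LYP-D3(BJ)/def2-SVP. The departing oxygen carries -0.33 e on O7 at the reactant end of the path, against -0.42 e on O7 at the transition state. Its former partner carries -0.04 e on C6 at the reactant end of the path, against -0.13 e on C6 at the transition state. The vinyl terminus carries -0.40 e on C8 at the reactant end of the path, against -0.33 e on C8 at the transition state. The allyl terminus that receives it carries -0.14 e on C4 at the reactant end of the path, against -0.07 e on C4 at the transition state.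

The new and the old bond stand at C8-C4 with a bond order of 0.27 and O7-C6 with a bond order of 0.34. The vinyl side of the ring shows C1-O7 with a bond order of 1.45 and C8-C1 with a bond order of 1.49. The allyl side shows C6-C9 with a bond order of 1.47 and C9-C4 with a bond order of 1.44. How far have the two bonds come? C8-C4 has covered 28% of the way to its product bond order, and O7-C6 has covered 65% of the way to its product bond order. Bond breaking thus runs ahead of bond making, whereas the forecaster had expected the two to be roughly balanced. The two forming and breaking bonds have made 46% of their change in bond order on average. The blind forecast that the transition state would be central holds: the transition state is central.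

For the motion across the saddle point, O7-C6 makes up 61% of the stretching of the two forming and breaking bonds in the imaginary mode, and C8-C4 makes up 39% of the stretching of the two forming and breaking bonds in the imaginary mode.

For the energies, unless the sentence names something else, read every energy as electronic energy at ωB97M-V/def2-TZVP on geometries from B3LYP-D3(BJ)/def2-SVP in the gas phase and every barrier as measured from the reactant at its lowest located minimum. The step as a whole comes out at a -14.6 kcal/mol reaction energy in electronic energy between the reactant and the product, each at its lowest located minimum at ωB97M-V/def2-TZVP//B3LYP-D3(BJ)/def2-SVP in the gas phase. For the climb itself, the barrier in electronic energy above the reactant at its lowest located minimum in the gas phase, always with the saddle point and the minima on both sides as optimised at B3LYP-D3(BJ)/def2-SVP, comes to 32.3 kcal/mol at B3LYP-D3(BJ)/def2-SVP, 30.3 kcal/mol at B3LYP-D3(BJ)/6-31G(d), 40.7 kcal/mol at M06-2X/6-31G(d), 34.3 kcal/mol at PBE0-D3(BJ)/def2-TZVP and 38.6 kcal/mol at ωB97M-V/def2-TZVP. The blind forecast of 33.0 kcal/mol for the barrier in electronic energy above the reactant at its lowest located minimum at ωB97M-V/def2-TZVP//B3LYP-D3(BJ)/def2-SVP in the gas phase was 5.6 kcal/mol too low.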